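One bond has to be made and two have to be broken in `CCC(=O)[C:8]1=[CH:3][CH2:6]N(C)[CH2:4]1>>CCC(=O)[c:8]1[cH:3][cH:6]n(C)[cH:4]1.[H][H]`: H6-H4 forms, H6-C6 breaks and C4-H4 breaks. Inside the ring, C6-C3 and C8-C4 gain double-bond character and C3-C8 drops to a single bond. C6 and C4 are the two ring carbons bonded to the nitrogen, which carries a methyl group, and the propanoyl group stands on C8. As drawn, from left to right, this step is a loss of dihydrogen from a five-membered ring (a 1,4-elimination across the ring).

Where do the structures behind the energies come from? The saddle point and the minima on both sides were optimised at B3LYP-D3(BJ)/def2-SVP, and every other level named below is a single point on those geometries.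

How high is the barrier at the geometry's own level? Barriers are counted from the reactant at its lowest located minimum; unless something else is named they are given in electronic energy, in the gas phase, at B3LYP-D3(BJ)/def2-SVP. For this step the calculation finds a 44.7 kcal/mol barrier in electronic energy above the reactant at its lowest located minimum at B3LYP-D3(BJ)/def2-SVP in the gas phase.

What do the other levels give for this saddle point? Two single points share one functional and differ in basis set. The first of them gives a 48.3 kcal/mol barrier in electronic energy above the reactant at its lowest located minimum at M06-2X/6-311+G(d,p)//B3LYP-D3(BJ)/def2-SVP in the gas phase. The second comes to a 48.0 kcal/mol barrier in electronic energy above the reactant at its lowest located minimum at M06-2X/def2-TZVP//B3LYP-D3(BJ)/def2-SVP in the gas phase. Two further single points pair a second functional with two basis sets. Here the first gives a 43.8 kcal/mol barrier in electronic energy above the reactant at its lowest located minimum at PBE0-D3(BJ)/def2-SVP//B3LYP-D3(BJ)/def2-SVP in the gas phase. Its partner comes to a 44.0 kcal/mol barrier in electronic energy above the reactant at its lowest located minimum at PBE0-D3(BJ)/def2-TZVP//B3LYP-D3(BJ)/def2-SVP in the gas phase. A third functional completes the series with one single point, and that point gives a 48.7 kcal/mol barrier in electronic energy above the reactant at its lowest located minimum at ωB97X-D/6-311+G(d,p)//B3LYP-D3(BJ)/def2-SVP in the gas phase.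

What separates the two sides of the reaction, with dihydrogen counted on the product side? The calculation arrives at a 2.0 kcal/mol reaction energy in electronic energy between the separate, relaxed molecules of the two sides at B3LYP-D3(BJ)/def2-SVP in the gas phase. In the order used for the barriers, the first single point gives a 3.1 kcal/mol reaction energy in electronic energy between the separate, relaxed molecules of the two sides at M06-2X/6-311+G(d,p)//B3LYP-D3(BJ)/def2-SVP in the gas phase. The second comes to a 1.7 kcal/mol reaction energy in electronic energy between the separate, relaxed molecules of the two sides at M06-2X/def2-TZVP//B3LYP-D3(BJ)/def2-SVP in the gas phase. The third gives a 4.9 kcal/mol reaction energy in electronic energy between the separate, relaxed molecules of the two sides at PBE0-D3(BJ)/def2-SVP//B3LYP-D3(BJ)/def2-SVP in the gas phase. The fourth comes to a 4.4 kcal/mol reaction energy in electronic energy between the separate, relaxed molecules of the two sides at PBE0-D3(BJ)/def2-TZVP//B3LYP-D3(BJ)/def2-SVP in the gas phase. The fifth gives a 5.2 kcal/mol reaction energy in electronic energy between the separate, relaxed molecules of the two sides at ωB97X-D/6-311+G(d,p)//B3LYP-D3(BJ)/def2-SVP in the gas phase.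

How far does each single point stand from the barrier at the geometry's own level? Taking the levels in the same order, in electronic energy in the gas phase, the change from B3LYP-D3(BJ)/def2-SVP to M06-2X/6-311+G(d,p)//B3LYP-D3(BJ)/def2-SVP raises the barrier, counted from the reactant at its lowest located minimum, by 3.6 kcal/mol. For the partner with the other basis set, in electronic energy in the gas phase, the change from B3LYP-D3(BJ)/def2-SVP to M06-2X/def2-TZVP//B3LYP-D3(BJ)/def2-SVP raises the barrier, counted from the reactant at its lowest located minimum, by 3.3 kcal/mol. Turning to the second functional, in electronic energy in the gas phase, the change from B3LYP-D3(BJ)/def2-SVP to PBE0-D3(BJ)/def2-SVP//B3LYP-D3(BJ)/def2-SVP moves the barrier, counted from the reactant at its lowest located minimum, by 1.0 kcal/mol, which counts as about the same. With its second basis set, in electronic energy in the gas phase, the change from B3LYP-D3(BJ)/def2-SVP to PBE0-D3(BJ)/def2-TZVP//B3LYP-D3(BJ)/def2-SVP moves the barrier, counted from the reactant at its lowest located minimum, by 0.7 kcal/mol, which counts as about the same. For the third functional, in electronic energy in the gas phase, the change from B3LYP-D3(BJ)/def2-SVP to ωB97X-D/6-311+G(d,p)//B3LYP-D3(BJ)/def2-SVP raises the barrier, counted from the reactant at its lowest located minimum, by 4.0 kcal/mol.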